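`CN(C)C(=O)C[N+:5]([B-:6](F)(F)[CH2:4][CH:9]=[CH2:1])=[CH2:7]`

Notes to self, one step. Boron B6 carries two fluorines and an allyl group bound through C4, and the allyl double bond is C1-C9, with C1 as its methylene end. Nitrogen N5, bonded to B6, carries a methylene that leads to the dimethylamide group, and its double-bond partner C7 is a bare methylene end. The step as drawn: `CN(C)C(=O)C[N+:5]([B-:6](F)(F)[CH2:4][CH:9]=[CH2:1])=[CH2:7]>>CN(C)C(=O)C[N:5]([B:6](F)F)[CH2:7][CH2:1][CH:9]=[CH2:4]`. The step drawn here, read from left to right, is a transfer of the allyl group from boron to the imine carbon within the adduct of an allylborane with an imine, over a ring of six, giving an aminoborane. The left side is one molecule, neutral overall, with a formal plus on N5 and a formal minus on B6. The right side is also one molecule, the aminoborane, with no formal charge on any atom. Its nitrogen bears a butenyl chain running C7, C1, C9, C4, and C4 is the methylene end of that chain. New on the product side is the carbon-carbon bond C1-C7, which joins the two methylene ends. C4-B6 breaks, and B6 has three bonds on the right against four on the left. C1-C9 drops to a single bond. C9-C4 rises to a double bond. N5-C7 drops to a single bond. The allyl carbon that takes the new bond is C1, the end remote from boron, and the chain is attached by the opposite end from the one that held B6. A reaction energy here is the product side's energy less the reactant side's, taken between the reactant and the product, each at its lowest located minimum; geometries, harmonic frequencies and energies are all computed at B3LYP-D3(BJ)/def2-SVP in the gas phase; throughout this class one molecule becomes another; ideal gases, 1 atm for each species, 298.15 K: so the free energies are defined; the entropy term is the step's change of entropy times minus the temperature, and entropy that is lost gives that term a plus sign. A correction of +2.0 kcal/mol leads from this step's reaction energy of -23.7 kcal/mol in electronic energy to -21.7 kcal/mol in free energy. +0.3 kcal/mol is the entropy term by itself: with the count of molecules unchanged, translation carries over and rotation nearly so; the rest of the correction, +1.7 kcal/mol, is zero-point energy and thermal enthalpy. Across all classes, over 17,607 computed steps in which one molecule becomes another (none larger than 26 non-hydrogen atoms), the median correction is +0.1 kcal/mol, four in five from -1.6 kcal/mol to +3.1 kcal/mol; where no class is known, the rule by the count of molecules adds nothing to the electronic reaction energy; keep a margin of 3.0 kcal/mol. In this one class 192 steps are counted: median correction +1.5 kcal/mol, four fifths of them between +0.5 kcal/mol and +2.6 kcal/mol; this step's own correction lies inside that range. The reaction energy in free energy of a further step of this class is estimated as its electronic reaction energy plus 1.5 kcal/mol, the margin being 1.1 kcal/mol (that range's widest reach from the median: at least four in five of the counted corrections are inside that margin); a margin here is on the correction alone, not on the reaction energy's own accuracy; this class's margin exceeds half of its median correction (1.1 kcal/mol against 1.5 kcal/mol): four in five counted steps are corrected the same way, by anything from +0.5 kcal/mol to +2.6 kcal/mol, so the class's rule gives the sign rather than the amount. This step by the count of molecules: -23.7 kcal/mol unchanged, against -21.7 kcal/mol from the calculation, a gap of 2.0 kcal/mol, inside the count's margin of 3.0 kcal/mol. The class's rule yields -23.7 kcal/mol plus 1.5 kcal/mol, that is -22.2 kcal/mol, and leaves 0.5 kcal/mol to the computed -21.7 kcal/mol: inside the class's margin of 1.1 kcal/mol; on this step the class's rule is the closer of the two.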